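`C[C:7]1=[C:8](c2cccc(C#N)c2)[CH2:4]S[CH2:1]1>>C[c:7]1[c:8](-c2cccc(C#N)c2)[cH:4]s[cH:1]1.[H][H]`

`C[C:7]1=[C:8](C#N)[CH2:4]S[CH2:1]1>>C[c:7]1[c:8](C#N)[cH:4]s[cH:1]1.[H][H]`

Read from left to right, both reactions drawn here are of one class: each is a loss of dihydrogen from a five-membered ring (a 1,4-elimination across the ring).

The 3-cyanophenyl member and the cyano member share one ring: a sulfur atom flanked by the two methylene carbons C1 and C4, with C7 and C8 closing the five-membered ring through the C8-C7 double bond. C7 carries a methyl group in both. The hydrogens that leave are also the same in both: C1 holds H1 and C4 holds H4. The C1-H1 and H4-C4 bonds break and the H4-H1 bond forms, which takes one molecule of dihydrogen off the ring. The double bonds of the ring shift as drawn: C8-C7 drops to a single bond, while C4-C8 and C7-C1 each rise to a double bond.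

The one change sits on C8. The 3-cyanophenyl member has a benzene ring there, joined through one of its carbons and carrying a cyano group in the meta position. The cyano member has the cyano group directly on C8. C8 holds no hydrogen that leaves, but it is bonded directly to C4, the carbon that parts with H4, and it belongs to two of the bonds that change order. The products are dihydrogen and a thiophene with the methyl group on C7 and the member's own group on C8.

Every barrier below is an electronic energy at B3LYP-D3(BJ)/def2-SVP; at 1.0 kcal/mol or less a gap counts as too close to call; the geometries come from the gas phase for both media; for either member a barrier is the height above the reactant at its lowest located minimum.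

The 3-cyanophenyl member's barrier stands at 59.3 kcal/mol and the cyano member's at 60.8 kcal/mol in the gas phase: the 3-cyanophenyl member has the lower barrier, by 1.5 kcal/mol.

In a conductor-like polarizable continuum model of acetonitrile, the 3-cyanophenyl member has a barrier of 59.8 kcal/mol and the cyano member one of 61.4 kcal/mol, a gap of 1.6 kcal/mol with the 3-cyanophenyl member as the lower.

Between the gas phase and the conductor-like model of acetonitrile the two barriers move by +0.5 kcal/mol (the 3-cyanophenyl member) and +0.6 kcal/mol (the cyano member); the gap, the cyano member's barrier less the 3-cyanophenyl member's, goes from +1.5 kcal/mol to +1.6 kcal/mol: a move of 0.1 kcal/mol.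

Over 245 counted pairs, made of 213 reactions of this class, by size, the median move is 0.5 kcal/mol for a barrier and 0.1 kcal/mol for a gap, and eight gaps of ten move by 0.2 kcal/mol or less; 72 of the pairs have a gap that is called in the gas phase: in the conductor-like model of acetonitrile the order is kept in 64 of these, turned round in none and too close to call in 8; the count takes in this pair too.

As for a further pair of this class, the estimate of the gap in the conductor-like model of acetonitrile is the gap in the gas phase, to within 0.2 kcal/mol in eight cases of ten; the barriers themselves move at least twice as far: 0.5 kcal/mol in the median against 0.1 kcal/mol; these numbers leave aside how near the continuum model comes to the truth.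

For this pair the gap's move is 0.1 kcal/mol: within the 0.2 kcal/mol that covers eight cases of ten; the order of the two holds, with the 3-cyanophenyl member the lower in the gas phase as in the conductor-like model of acetonitrile.

How often such an estimate holds was counted on some computed cases of the class; for further cases it may hold less often.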